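`C[C@H]1[C@H](C(F)(F)F)[C@@H:2]2[N:3]=[N:8][C@@:1]1(C)[N:6]=[N:7]2`

C1-N6 and N7-C2 are the two bonds that have to break in `C[C@H]1[C@H](C(F)(F)F)[C@@H:2]2[N:3]=[N:8][C@@:1]1(C)[N:6]=[N:7]2>>C[C@H]1[C@H](C(F)(F)F)[CH:2]=[N:3][N:8]=[C:1]1C.[N:7]#[N:6]`, and no bond forms between atoms that are unconnected on the left. As drawn, from left to right, this step is a retro-Diels-Alder loss of dinitrogen from the bridged adduct of an azine and an alkene or allene. The reactant `C[C@H]1[C@H](C(F)(F)F)[C@H:2]2[N:7]=[N:6][C@:1]1(C)[N:8]=[N:3]2` is a bicyclic molecule in which three bridges of two atoms each span two bridgehead carbons. These bridgeheads are C1 and C2. One bridge is the nitrogen pair N6 and N7, joined by a double bond, and a second is the nitrogen pair N3 and N8, also joined by a double bond. The third bridge consists of two carbons, one bearing a methyl group and the other a trifluoromethyl group. The trifluoromethyl group stands on the bridge carbon joined to C2, and the methyl group of that bridge on the carbon joined to C1. C1 carries a methyl group of its own, and C2 carries a hydrogen atom. On the right stand two molecules. One is dinitrogen, `[N:7]#[N:6]`, made of N6 and N7. The other, `C[C:1]1=[N:8][N:3]=[CH:2][C@@H](C(F)(F)F)[C@@H]1C`, is a single six-membered ring of four carbon and two nitrogen atoms. C1-N6 is lost and C1-N8 rises to a double bond. N7-C2 is lost and C2-N3 rises to a double bond. N3-N8 drops to a single bond, and N6-N7 rises to a triple bond. C1 and C2 are stereocentres in the reactant and are none on the right. Geometries, harmonic frequencies and energies are all computed at B3LYP-D3(BJ)/def2-SVP in the gas phase; a reaction energy here is the product side's energy less the reactant side's, taken between the separate, relaxed molecules of the two sides; the class is one in which one molecule becomes two. This step's reaction energy: -32.6 kcal/mol in electronic energy, -36.5 kcal/mol with zero-point energy; the correction is -3.9 kcal/mol. Every vibration keeps some energy even at absolute zero, its zero-point energy; two molecules made from one have fewer vibrations together than the one had. Over 8,144 computed steps of every class in which one molecule becomes two (up to 24 non-hydrogen atoms), -3.8 kcal/mol is the median correction, and from -5.0 kcal/mol to -2.4 kcal/mol lie four in five; without a class to go by, the estimate is the electronic reaction energy less 3.8 kcal/mol, give or take 1.4 kcal/mol. Counting this class alone, 538 steps give a median correction of -4.1 kcal/mol, four in five between -4.4 kcal/mol and -3.8 kcal/mol; this step lies inside that range. The finer rule puts the reaction energy with zero-point energy of a further step of the class at its electronic reaction energy less 4.1 kcal/mol, margin 0.3 kcal/mol, as far as that range reaches from the median; what the margin covers is the correction's spread, not the error of a reaction energy. On this step, by the count of molecules alone, -32.6 kcal/mol less 3.8 kcal/mol gives -36.4 kcal/mol, 0.1 kcal/mol from the computed -36.5 kcal/mol: inside the count's margin of 1.4 kcal/mol. The class's rule yields -32.6 kcal/mol less 4.1 kcal/mol, that is -36.7 kcal/mol, and leaves 0.2 kcal/mol to the computed -36.5 kcal/mol: inside the class's margin of 0.3 kcal/mol; of the two the rule by the count of molecules lands nearer.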